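`C=[C:7]([C:5](C)=O)[CH:1](C)[OH:4]`

Four atoms, one ring: that is where I start. At the saddle point the reacting atoms C1, O4, C5 and C7 close into a ring of four. Let me see what each brings. The reactant is `C=[C:7]([C:5](C)=O)[CH:1](C)[OH:4]`. C7 is the substituted carbon of the terminal alkene. It carries the acetyl carbon C5 on one side and the carbinol carbon C1 on the other. C1 holds the hydroxyl oxygen O4 and a methyl group.

Now the products: `C=[C:7]=[CH:1]C` and `C[C:5](=O)[OH:4]`. I go around the ring bond by bond. C5-O4 forms. C5-C7 breaks. C1-O4 breaks. C1-C7 rises to a double bond. So the hydroxyl group ends up on the acetyl carbon and leaves as acetic acid. C7 keeps its methylene partner and takes a second double bond to C1. That makes the allene. The whole step is `C=[C:7]([C:5](C)=O)[CH:1](C)[OH:4]>>C=[C:7]=[CH:1]C.C[C:5](=O)[OH:4]`.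

I commit to that reading of the bonds. Next I need an energy, and a convention for it. For everything below, energies are given in electronic energy at B3LYP-D3(BJ)/def2-SVP in the gas phase, unless something else is named, and a barrier is counted from the minimum at the reactant end of the path. The saddle point and the minima on both sides were optimised at that level. Every other level is a single point on those same structures.

My questions are these. How high is the barrier at the geometry's own level? What do the other three levels give for it? Which way does each shift go, and by how much? Where do the products lie against the reactant?

I start at home. The optimised path has a barrier in electronic energy above the minimum at the reactant end of the path at B3LYP-D3(BJ)/def2-SVP in the gas phase that comes to 67.5 kcal/mol. For the two ends of the path I find a reaction energy in electronic energy between the minima at the two ends of the path at B3LYP-D3(BJ)/def2-SVP in the gas phase that comes to 9.1 kcal/mol.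

Next, the same functional and basis set with the dispersion term left off. This single point yields a barrier in electronic energy above the minimum at the reactant end of the path at B3LYP/def2-SVP//B3LYP-D3(BJ)/def2-SVP in the gas phase that comes to 67.6 kcal/mol. As for the shift, set against B3LYP-D3(BJ)/def2-SVP, B3LYP/def2-SVP//B3LYP-D3(BJ)/def2-SVP moves the barrier, counted from the minimum at the reactant end of the path, by 0.1 kcal/mol, which counts as about the same, both in electronic energy in the gas phase. The ends of the path are separated by a reaction energy in electronic energy between the minima at the two ends of the path at B3LYP/def2-SVP//B3LYP-D3(BJ)/def2-SVP in the gas phase that comes to 7.0 kcal/mol.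

Now the next name in the list. Here the calculation gives a barrier in electronic energy above the minimum at the reactant end of the path at M06-2X/def2-TZVP//B3LYP-D3(BJ)/def2-SVP in the gas phase that comes to 72.9 kcal/mol. Set against B3LYP-D3(BJ)/def2-SVP, M06-2X/def2-TZVP//B3LYP-D3(BJ)/def2-SVP raises the barrier, counted from the minimum at the reactant end of the path, by 5.3 kcal/mol, both in electronic energy in the gas phase. Between the minima stands a reaction energy in electronic energy between the minima at the two ends of the path at M06-2X/def2-TZVP//B3LYP-D3(BJ)/def2-SVP in the gas phase that comes to 8.7 kcal/mol.

One level remains. It returns a barrier in electronic energy above the minimum at the reactant end of the path at ωB97M-V/def2-TZVP//B3LYP-D3(BJ)/def2-SVP in the gas phase that comes to 70.7 kcal/mol. For reactant against products it has a reaction energy in electronic energy between the minima at the two ends of the path at ωB97M-V/def2-TZVP//B3LYP-D3(BJ)/def2-SVP in the gas phase that comes to 9.4 kcal/mol. And the shift: set against B3LYP-D3(BJ)/def2-SVP, ωB97M-V/def2-TZVP//B3LYP-D3(BJ)/def2-SVP raises the barrier, counted from the minimum at the reactant end of the path, by 3.1 kcal/mol, both in electronic energy in the gas phase.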